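`C[C:5]#[N+:2][S-:3].CCO[CH:6]=[C:7](C)C>>CCO[C@@H:6]1[S:3][N:2]=[C:5](C)[C:7]1(C)C` is the ethoxy member, and `C[C:5]#[N+:2][S-:3].C[C:7](C)=[CH:6]CC#N>>C[C:5]1=[N:2][S:3][C@H:6](CC#N)[C:7]1(C)C` is the cyanomethyl member. As drawn, from left to right, either reaction is a 1,3-dipolar cycloaddition of a nitrile sulfide to an alkene.

The single change: C6 carries an ethoxy group in the ethoxy member and a cyanomethyl group in the cyanomethyl member. Nothing else in the drawn reactions differs. In the ethoxy member the group is bonded to C6 through its oxygen; in the cyanomethyl member it is bonded through a methylene carbon, with the cyano group on that carbon. C6 is a reacting atom and gains a bond, so the changed group sits directly on an atom of the forming ring. The nitrile sulfide is the same in both members: a chain of C5, N2 and S3, with a methyl group on C5, a formal positive charge on N2 and a formal negative charge on S3. The alkene carries two methyl groups on C7 and one hydrogen on C6. Two bonds form in both members: C5-C7 and S3-C6. C7-C6 drops to a single bond, and C5-N2 drops from a triple to a double bond. No bond breaks outright. Each product is a five-membered ring of one sulfur, one nitrogen and three carbons. In that ring, C5 keeps its methyl group, C7 keeps both of its methyl groups, and C6 holds the hydrogen and the changed group.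

All barriers here are electronic energies from one level, B3LYP-D3(BJ)/def2-SVP; no structure is optimised anew in the solvent model: the geometries are the gas-phase ones; the zero of both barriers is the separated molecules; at 1.0 kcal/mol or less a gap counts as too close to call. In the gas phase the barrier is 5.3 kcal/mol for the ethoxy member and 7.2 kcal/mol for the cyanomethyl member, a gap of 1.9 kcal/mol with the ethoxy member as the lower. In a conductor-like polarizable continuum model of toluene the calculation gives 6.8 kcal/mol for the ethoxy member and 9.5 kcal/mol for the cyanomethyl member; the gap is 2.7 kcal/mol, and the lower barrier is the ethoxy member's. With the change of medium the ethoxy member's barrier moves by +1.5 kcal/mol and the cyanomethyl member's by +2.3 kcal/mol; with its sign, as the cyanomethyl member's barrier less the ethoxy member's, the gap reads +1.9 kcal/mol and then +2.7 kcal/mol: a move of 0.8 kcal/mol. With 523 pairs of 366 reactions of this class counted, a gap moves by 0.3 kcal/mol in the median where a barrier moves by 1.5 kcal/mol (sizes alone), and by 0.6 kcal/mol or less in eight pairs of ten; where the gap is called in the gas phase, in 284 pairs, the order holds in the conductor-like model of toluene in 258, turns in none and is too close to call in 26; this pair is among those counted. With a further pair of the class in view, take the gap in the gas phase as the estimate of the gap in the conductor-like model of toluene, usually to within 0.6 kcal/mol; a barrier by itself moves by 1.5 kcal/mol in the median, at least twice as far as a gap (0.3 kcal/mol); these numbers are on the change of medium alone, not on how true the continuum model is. Worked on this pair: a move of 0.8 kcal/mol, beyond the allowance of 0.6 kcal/mol; and the order stands: the lower barrier is the ethoxy member's in the gas phase and in the conductor-like model of toluene.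

How often such an estimate holds was counted on some computed cases of the class; for further cases it may hold less often.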